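Question: how far along its path does the saddle point of this step lie, and where does that place stand among the steps of its class?

At the reactant end of the path, before any bond has started to change, the two partners on the left of this scheme are still intact: `C[C:5](=[O:4])[C:2](c1ccccn1)=[C:1]=[O:10].C[C:3]#[CH:7]>>C[c:5]1[o:4][cH:7][c:3](C)[c:1](=[O:10])[c:2]1-c1ccccn1`. The step drawn here, read from left to right, is a [4+2] cycloaddition of an alpha-oxoketene with an alkyne to a 4H-pyran-4-one.

In the ketene partner, `C[C:5](=[O:4])[C:2](=[C:1]=[O:10])c1ccccn1`, the cumulated unit runs from C2 through C1 to O10, with a double bond between C2 and C1 and another between C1 and O10. C1 carries nothing beyond these two neighbours. C2 carries two groups: a pyridine ring, attached through the ring carbon next to the nitrogen, and an acetyl group, whose carbonyl carbon is C5 and whose oxygen is O4. C5 also bears a methyl group. In the alkyne, `[CH:7]#[C:3]C`, a triple bond joins C3 and C7; C3 bears a methyl group and C7 bears a hydrogen.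

The chain O4, C5, C2, C1 is the four-atom unit of the cycloaddition, with O4 and C1 at its ends, and C3 and C7 are the two-atom unit. Two bonds form. O4-C7 is a new bond between the acetyl oxygen and the hydrogen-bearing alkyne carbon. C1-C3 is a new bond between the middle carbon of the ketene and the methyl-bearing alkyne carbon. The other changes are changes of bond order. O4-C5 drops to a single bond. C2-C1 drops to a single bond. C5-C2 rises to a double bond. C7-C3 drops to a double bond. C1 keeps its double bond to O10 in the drawn product, where it is the ring ketone.

The product, `C[c:5]1[o:4][cH:7][c:3](C)[c:1](=[O:10])[c:2]1-c1ccccn1`, has a six-membered ring of five carbons and one oxygen. That ring runs O4, C7, C3, C1, C2, C5 and back to O4. C5 keeps its methyl group, C2 its pyridine ring, C3 its methyl group and C7 its hydrogen.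

At B3LYP-D3(BJ)/def2-SVP in the gas phase: electronic energies, counted from the complex of the two partners; a bond's progress is the share made of its change in Wiberg bond order between the path's two ends. 22.8 kcal/mol up to the saddle point, -59.2 kcal/mol from end to end of the path. The saddle point in numbers: O4-C7 2.18 Å (bond order 0.20) and C1-C3 2.05 Å (bond order 0.36). The 102 steps of its class, computed alike, have a median of 24% for how far the two forming bonds have come at the saddle point, and eight of ten lie between 15% and 27%; here it is 26% on the mean: this step lies at the upper edge of that span, within a point of its end. Up to a reaction energy of -58.8 kcal/mol, their median, these steps make up the more downhill half, with saddle points at a median of 21%; the other half at 26%: in this class the bonds have come less far at the saddle points of the more downhill steps; this step is of the more downhill half. Taken class by class, 116 classes computed alike: the classes' saddle points lie at a median of 27% in the third with the most downhill median reaction energies (-107.7 kcal/mol to -31.9 kcal/mol), 40% in the middle third, 51% in the third at the uphill end (-6.0 kcal/mol to +37.8 kcal/mol); this step's class, at -58.8 kcal/mol, belongs to the first third; for related steps textbooks know this direction, the more downhill the earlier the saddle point, as the Hammond postulate. In 0 of every 100 steps of this step's class the bond that stands in O4-C7's place is further along at the saddle point than the one in C1-C3's, in 81 the other way round; in 19 the two are level or no call can be made; in this step C1-C3 is the further along. On a next step of this step's class allow for 9 points to either side of the class's median: eight of ten or more of its steps lie within that; less far the more downhill that next step is.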